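`c1c(C2CC[N:1]([CH2:2][C:4](=[O:7])[NH:3][c:5]3[c:8](ccc(Cl)c3)C)CC2)[n+](ccc1)[O-]`

The part that moves is the link between the carbonyl carbon C4 and the nitrogen N3 in this molecule: `c1c(C2CC[N:1]([CH2:2][C:4](=[O:7])[NH:3][c:5]3[c:8](ccc(Cl)c3)C)CC2)[n+](ccc1)[O-]`. The motion is a turn about the carbon-nitrogen bond in an N-aryl amide. Nitrogen N3 carries H3 and, through C5, a benzene ring with a chlorine and with a methyl group on C8, the ring atom beside C5. Carbon C4 carries O7 and the methylene C2, which leads to N1, the nitrogen of a saturated ring that bears a pyridine oxide ring at its far side. Behind both energies and geometries stands a neural network potential, OrbMol v2.

The forecaster saw H3 beside O7 at the start, which put the aryl ring next to the methylene C2, and judged this the less favoured arrangement. Swapping the sides was taken to relieve that crowding and to run downhill. The end form also seemed to offer contacts, H3 toward N1 and a ring hydrogen toward O7, while the ortho methyl twisted the ring in both forms and trimmed the difference. For the barrier, the forecaster reasoned that the nitrogen lone pair had to leave the carbonyl, a conjugation already weakened by sharing with the aryl ring, though the twist from the methyl gave some of it back. The barrier from the usual form was pictured as tall, and starting from the higher form took the reaction energy off it. At the saddle point, C4-N3 was pictured losing its partial double-bond character as the nitrogen pyramidalised, ending near a single bond between a carbonyl carbon and an amine-like nitrogen.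

Now the calculation. Barriers count from the starting minimum, as gas-phase electronic energy. The turn comes out as a 14.1 kcal/mol barrier. A single starting conformer underlies the barrier. The second minimum sits 2.1 kcal/mol below the first, leaving 16.2 kcal/mol for the reverse step.

Geometry next, starting with who faces whom across the axis. In the first minimum H3 stands on the side of O7, and in the second minimum C5 does. The dihedral angle O7-C4-N3-H3 passes from about 5° through 53° at the saddle to about 165°. In the first minimum the dihedral angle O7-C4-N3-C5 is about -175°, at the transition state -73°, in the second minimum about 5°. At the transition state H3 and C5 straddle the carbonyl plane and lean toward O7. At the saddle point C4-N3 comes to 1.45 Å; it is 1.37 Å in the first minimum and 1.37 Å in the second minimum. The angle sum at N3 is 360° in the first minimum, about 335° at the saddle and 358° in the second minimum. Just one of the two ways over the top was computed. At the saddle point C4-C2 is 1.51 Å; it is 1.52 Å in the first minimum and 1.53 Å in the second minimum.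

Nearby bonds take part as well. Bond C5-N3 ties the benzene ring to the nitrogen: a turn about C5-N3 comes with the motion, and the departure from flat about C5-N3 moves from about 70° through about 35° at the saddle point to about 60°. Bond C4-C2 ties the carbonyl to the side chain that reaches N1: a turn about C4-C2 comes with the motion, and in the first minimum the torsion angle N3-C4-C2-N1 is about -125°, at the transition state -165°, in the second minimum about 145°. The potential approximates ωB97M-V in def2-TZVPD.

Time to score the forecast. The guess for the barrier, 14.0 kcal/mol, ended up 0.1 kcal/mol too low. On the end minus the start the forecaster said -5.5 kcal/mol, which is 3.4 kcal/mol too low. The guess for the axis at the transition state, 1.44 Å, came out 0.01 Å too short.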